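Start with the two drawn changes in `CS[C:4](=[S:9])[O:1][c:8]1ccc(C#N)cc1>>CS[C:4]([S:9][c:8]1ccc(C#N)cc1)=[O:1]`: C8-S9 forms and C8-O1 breaks. Read the left side with me. C4 holds S9 by a double bond and O1 by a single bond, O1 links C4 to the ring carbon C8, and C4 also carries a sulfur with a methyl group on it. The ring has a cyano group opposite C8. Now read the right side. The ring hangs on S9, and C4 keeps its methyl-bearing sulfur. What happens to the bonds at C4? O1-C4 rises to a double bond and C4-S9 drops to a single bond. O1 and S9 are both joined to C4, so C8 crosses between two neighbours of one carbon.

As drawn, from left to right, this step is a 1,3 shift of an aryl group from oxygen to sulfur in O-aryl thiono compounds.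

What stands open for you now? How high is the climb to the saddle point, where do you start counting it, and how far does the number move when the level changes? You will hear "the barrier" spoken of as one number, yet one saddle point can be quoted in several ways, all of them correct.

Unless something else is named, barriers are counted from the reactant at its lowest located minimum and given in electronic energy, in the gas phase, at ωB97M-V/def2-TZVP//B3LYP-D3(BJ)/def2-SVP. Counted that way, the climb comes out as a 39.1 kcal/mol barrier at ωB97M-V/def2-TZVP//B3LYP-D3(BJ)/def2-SVP in the gas phase, in electronic energy, above the reactant at its lowest located minimum.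

And where is the start of the count? One molecule goes in and one comes out, so you have two partners nowhere in this case. What if you start at the end of the path itself? Then you have a 39.1 kcal/mol barrier at ωB97M-V/def2-TZVP//B3LYP-D3(BJ)/def2-SVP in the gas phase, in electronic energy, above the minimum at the reactant end of the path.

Now keep every geometry in place and change the level. What do you get from each? The barrier in electronic energy above the reactant at its lowest located minimum in the gas phase, always with the saddle point and the minima on both sides as optimised at B3LYP-D3(BJ)/def2-SVP, comes to 38.1 kcal/mol at B3LYP-D3(BJ)/def2-SVP, 35.7 kcal/mol at B3LYP-D3(BJ)/def2-TZVP, 42.7 kcal/mol at M06-2X/6-31G(d), 41.8 kcal/mol at ωB97X-D/def2-SVP and 39.1 kcal/mol at ωB97M-V/def2-TZVP.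

Which way does each level move the number, measured against the level that made the geometries? Take them one at a time. Going from B3LYP-D3(BJ)/def2-SVP to B3LYP-D3(BJ)/def2-TZVP//B3LYP-D3(BJ)/def2-SVP, in electronic energy in the gas phase, lowers the barrier, counted from the reactant at its lowest located minimum, by 2.4 kcal/mol. Next, going from B3LYP-D3(BJ)/def2-SVP to M06-2X/6-31G(d)//B3LYP-D3(BJ)/def2-SVP, in electronic energy in the gas phase, raises the barrier, counted from the reactant at its lowest located minimum, by 4.6 kcal/mol. Finally, going from B3LYP-D3(BJ)/def2-SVP to ωB97X-D/def2-SVP//B3LYP-D3(BJ)/def2-SVP, in electronic energy in the gas phase, raises the barrier, counted from the reactant at its lowest located minimum, by 3.7 kcal/mol.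

Where does the step lead, with the ring now on S9? The path has a -13.4 kcal/mol reaction energy at B3LYP-D3(BJ)/def2-SVP in the gas phase, in electronic energy, between the minima at the two ends of the path. It also has a -14.6 kcal/mol reaction energy at ωB97M-V/def2-TZVP//B3LYP-D3(BJ)/def2-SVP in the gas phase, in electronic energy, between the minima at the two ends of the path.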